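Which atoms make up the ring in which the bonds change? The reaction as drawn is `F[B-:8](F)([CH2:9][CH:1]=[CH2:3])[N+:4](CC1CCC1)=[CH2:6]>>F[B:8](F)[N:4](CC1CCC1)[CH2:6][CH2:3][CH:1]=[CH2:9]`.

The step drawn here, read from left to right, is a transfer of the allyl group from boron to the imine carbon within the adduct of an allylborane with an imine, over a ring of six, giving an aminoborane.

At the saddle point the reacting atoms form a ring of six, a boat: C3, C1, C9, B8, N4 and C6.

What does the reactant hold at these atoms? It is one molecule, `[CH2:3]=[CH:1][CH2:9][B-:8](F)(F)[N+:4](=[CH2:6])CC1CCC1`. B8 carries a formal negative charge and bears two fluorines, N4 and the allyl methylene C9. N4 carries a formal positive charge and bears a cyclobutylmethyl group, B8 and a double bond to C6, a methylene end. The allyl group runs from C9 through C1, which bears one hydrogen, to C3, a methylene end joined to C1 by a double bond.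

Which bonds change? C3-C6 forms and C9-B8 breaks. C1-C9 rises to a double bond, C3-C1 drops to a single bond, and N4-C6 drops to a single bond.

What is new in the product? In `[CH2:9]=[CH:1][CH2:3][CH2:6][N:4](CC1CCC1)[B:8](F)F` both formal charges are gone. C6 is now a methylene bearing C3, and N4 carries a butenyl chain that ends in the new double bond at the methylene C9. B8 is left with two fluorines and N4.

In this class one molecule passes through the saddle point; level, geometries and harmonic frequencies: B3LYP-D3(BJ)/def2-SVP; an ideal gas, 298.15 K, 1 atm; barriers count from the reactant at its lowest located minimum.

Zero-point energy, thermal enthalpy and entropy all change on the way up; the first two changes, and minus the temperature times the third, make the electronic barrier a free energy of activation.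

The electronic barrier of this step, 11.8 kcal/mol, becomes 12.9 kcal/mol in free energy: the correction amounts to +1.1 kcal/mol.

The entropy term alone comes to +1.7 kcal/mol: a single molecule keeps its translation and nearly all its rotation on the way to the saddle point.

192 steps of the class are counted: their median correction is +1.6 kcal/mol, and four of five run from +1.0 kcal/mol to +2.4 kcal/mol; this step's correction lies inside that range.

Adding 1.6 kcal/mol to the electronic barrier of each of these steps gave the one in free energy to within 0.8 kcal/mol in at least four cases in five: the margin to keep.

Here: 11.8 kcal/mol plus 1.6 kcal/mol makes 13.4 kcal/mol, against 12.9 kcal/mol computed: 0.5 kcal/mol apart, inside the margin.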